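The 4-cyanophenyl member: `C[C:9]1(C)[S:7][CH:3]=[CH:2][CH:5]=[C:6]1c1ccc(C#N)cc1>>C[C:9](C)=[C:6](c1ccc(C#N)cc1)/[CH:5]=[CH:2]\[CH:3]=[S:7]`. The hydrogen member: `C[C:9]1(C)[CH:6]=[CH:5][CH:2]=[CH:3][S:7]1>>C[C:9](C)=[CH:6]/[CH:5]=[CH:2]\[CH:3]=[S:7]`. The pair shown is made of two reactions of a single class: from left to right as drawn, a six-electron ring opening of a 2H-thiopyran, in which the bond from sulfur to the saturated ring carbon breaks, to an open-chain thiocarbonyl compound with a cis middle double bond each time.

One swap separates the two: C6 bears a 4-cyanophenyl group in the 4-cyanophenyl member and a hydrogen atom in the hydrogen member. The bond changes carry the same labels in both, so they need telling once. The left-hand side of each is a six-membered ring of one sulfur atom and five carbons. Its atoms in sequence are S7, C3, C2, C5, C6 and C9, and C9 is the saturated ring carbon, bearing two methyl groups. The right-hand side of each is an open chain, with the atoms in the sequence C9, C6, C5, C2, C3, S7: the dimethyl-bearing C9 at one end, sulfur at the other. S7-C9 breaks and is gone from the right-hand side. S7-C3 rises to a double bond, as do C9-C6 and C5-C2. C6-C5 drops to a single bond, and so does C2-C3. Now the varied group. On the left-hand side it sits on C6, an atom whose bonds change, and C6 is next to C9, one end of the bond that breaks; that puts C6 two bonds from S7. On the right-hand side it sits on C6 again, at one end of the double bond C9-C6 and four bonds from S7 along the chain.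

Either member's reaction energy is a difference between the reactant and the product, each at its lowest located minimum: right-hand side less left-hand side; reaction energies are ranked with their signs, the more negative being the lower, and not ranked at 1.0 kcal/mol or less apart; the four reaction energies are electronic energies, computed for the gas phase; the four numbers rest on the structures optimised at B3LYP-D3(BJ)/def2-SVP. The reaction energies at B3LYP/def2-SVP are 13.0 kcal/mol (the 4-cyanophenyl member) and 6.4 kcal/mol (the hydrogen member); the two differ by 6.6 kcal/mol, with the hydrogen member the lower. For the reaction energy at B3LYP-D3(BJ)/def2-SVP the calculation returns 16.1 kcal/mol for the 4-cyanophenyl member and 10.9 kcal/mol for the hydrogen member: a difference of 5.2 kcal/mol, and the hydrogen member lies lower. The difference, the hydrogen member's reaction energy less the 4-cyanophenyl member's, is itself a reaction energy: that of a formal exchange, the hydrogen member's reaction run forwards and the 4-cyanophenyl member's run backwards. Between B3LYP/def2-SVP and B3LYP-D3(BJ)/def2-SVP the shifts in reaction energy are +3.1 kcal/mol for the 4-cyanophenyl member, +4.5 kcal/mol for the hydrogen member; the difference between the two changes by 1.4 kcal/mol, from -6.6 kcal/mol to -5.2 kcal/mol. The count for this class covers 263 pairs built from 242 reactions: a pair's difference changes by a median of 0.3 kcal/mol, against 3.0 kcal/mol for a reaction energy alone, both as sizes; in eight pairs out of ten the change is 1.5 kcal/mol or less; of 220 pairs with a lower member at B3LYP/def2-SVP, that member is still the lower at B3LYP-D3(BJ)/def2-SVP in 215, the other one in none, and the call is too close in 5; this pair was itself counted. Given a further pair from this class, the difference at B3LYP-D3(BJ)/def2-SVP can be put equal to the one at B3LYP/def2-SVP, a rule that is off by 1.5 kcal/mol or less eight times out of ten; the lower member stays the lower in 215 of 220 pairs that can be ranked; for a single reaction energy the median shift is 3.0 kcal/mol, two times the difference's 0.3 kcal/mol or more; the counts compare one setting with the other and give no verdict on either level. Carried over unchanged, this pair's difference would be off by 1.4 kcal/mol, within the 1.5 kcal/mol allowed; at B3LYP/def2-SVP as at B3LYP-D3(BJ)/def2-SVP, the lower reaction energy belongs to the hydrogen member.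

How often such an estimate holds was counted on some computed cases of the class; for further cases it may hold less often.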